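`C[SiH:6](C)[CH2:3]/[CH:8]=[CH:5]/c1ccccc1>>C[SiH:6](C)[C@@H:5](c1ccccc1)[CH:8]=[CH2:3]`

`CC(C)(C)/[CH:5]=[CH:8]/[CH2:3][SiH:6](C)C>>CC(C)(C)[C@H:5]([SiH:6](C)C)[CH:8]=[CH2:3]`

The pair shown is made of two reactions of a single class: from left to right as drawn, a 1,3-silyl shift of an allylsilane each time.

The single change between the two structures is the group on C5: a phenyl group in the phenyl member, a tert-butyl group in the tert-butyl member. On the left-hand side of each reaction stands an allylsilane: a dimethylsilyl group, with Si6 as its silicon, is bonded to the methylene carbon C3; C3 is bonded to C8, and C8 is joined to C5 by a trans double bond. On the right-hand side stands an isomer in which Si6 is bonded to C5, and C8 and C3 form a terminal vinyl group on C5. The Si6-C5 bond is new on the right-hand side, and the Si6-C3 bond is lost. C8-C5 drops to a single bond, and C3-C8 rises to a double bond. On both sides the varied group is attached directly to C5, an atom whose bonds change. On the left-hand side C5 is an alkene carbon bearing this group and a hydrogen; on the right-hand side it is a saturated carbon bearing this group, Si6, C8 and a hydrogen, a stereocentre drawn in one configuration.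

The four reaction energies are electronic energies, computed at B3LYP-D3(BJ)/def2-SVP; two reaction energies within 1.0 kcal/mol of each other are too close to call; otherwise the more negative one is named as the lower; for both members the reaction energy is taken between the reactant and the product, each at its lowest located minimum, right-hand side less left-hand side; reactants and products keep their gas-phase structures, and the solvent model is applied to these in a single-point calculation. The phenyl member has a reaction energy of 5.4 kcal/mol in the gas phase, the tert-butyl member one of 4.2 kcal/mol, so that the tert-butyl member lies 1.2 kcal/mol lower. For the reaction energy in a conductor-like polarizable continuum model of toluene the calculation returns 5.5 kcal/mol for the phenyl member and 4.2 kcal/mol for the tert-butyl member: the tert-butyl member is lower in reaction energy by 1.3 kcal/mol. Run the tert-butyl member's reaction forwards and the phenyl member's backwards, on paper: the energy of that exchange is the tert-butyl member's reaction energy less the phenyl member's. Between the gas phase and the conductor-like model of toluene the shifts in reaction energy are +0.1 kcal/mol for the phenyl member, 0.0 kcal/mol for the tert-butyl member; the difference between the two changes by 0.1 kcal/mol, from -1.2 kcal/mol to -1.3 kcal/mol. For this class the count runs over 241 pairs, which draw on 183 reactions: a reaction energy shifts by 0.1 kcal/mol in the median, a difference by 0.1 kcal/mol (sizes only); eight in ten differences change by 0.3 kcal/mol at most; a lower member is named in the gas phase in 133 pairs; in the conductor-like model of toluene that member stays lower in 127, gives way in none, and the call is too close in 6; that count includes this pair. On a further pair from this class, take the difference as it stands in the gas phase and use that value in the conductor-like model of toluene: eight pairs out of ten stay within 0.3 kcal/mol; in 127 of the 133 ranked pairs the lower member stays the same; single reaction energies are shifted no more than differences in this class: 0.1 kcal/mol against 0.1 kcal/mol in the median; the accuracy of the continuum model is not what these counts test. In this pair the difference changes by 0.1 kcal/mol, within the rule's 0.3 kcal/mol; in the gas phase as in the conductor-like model of toluene, the lower reaction energy belongs to the tert-butyl member.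

How often such an estimate holds was counted on some computed cases of the class; for further cases it may hold less often.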